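`CC(=O)[CH:4]=[N+:9]=[N-:5].c1coc([C:6]#[N:1])n1>>CC(=O)[C@@H:4]1[N:9]=[N:5][N:1]=[C:6]1c1ncco1`

`CC(=O)[CH:4]=[N+:9]=[N-:5].FC(F)(F)[C:6]#[N:1]>>CC(=O)[C@H:4]1[N:9]=[N:5][N:1]=[C:6]1C(F)(F)F`

Each of the two reactions drawn here, read from left to right, is a 1,3-dipolar cycloaddition of a diazo compound to a cyano group.

Same in the oxazol-2-yl member and the trifluoromethyl member: the diazo compound `CC(=O)[CH:4]=[N+:9]=[N-:5]`, a chain of C4, N9 and N5, with an acetyl group and one hydrogen on C4, the formal plus charge on N9 and the formal minus charge on N5. Its partner in each reaction holds a cyano group, C6 triple-bonded to N1. Two new bonds form, C4-C6 and N5-N1, joining the ends of the diazo chain to the two atoms of the cyano group. No bond breaks outright. C4-N9 drops to a single bond, and C6-N1 is drawn triple in the partner and double in the product. One group differs. The oxazol-2-yl member has `[N:1]#[C:6]c1ncco1`, where C6 is bonded to a five-membered ring holding one oxygen and one nitrogen, through the ring carbon between those two. The trifluoromethyl member has `[N:1]#[C:6]C(F)(F)F`, where C6 carries a carbon with three fluorines. In each case the changed group sits directly on C6, an atom that takes on a new bond. The products are `CC(=O)[C@@H:4]1[N:9]=[N:5][N:1]=[C:6]1c1ncco1` and `CC(=O)[C@H:4]1[N:9]=[N:5][N:1]=[C:6]1C(F)(F)F`: each a ring of five atoms, C4, N9, N5, N1 and C6, with double bonds between N9 and N5 and between N1 and C6, and the acetyl group and hydrogen still on C4.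

Two barriers that lie 1.0 kcal/mol or less apart count as too close to call; every barrier below is an electronic energy at B3LYP-D3(BJ)/def2-SVP; the zero of both barriers is the separated molecules; no structure is optimised anew in the solvent model: the geometries are the gas-phase ones.

The oxazol-2-yl member comes to a barrier of 17.6 kcal/mol in the gas phase, the trifluoromethyl member to one of 13.6 kcal/mol: the trifluoromethyl member has the lower barrier, by 4.0 kcal/mol.

The oxazol-2-yl member's barrier stands at 18.1 kcal/mol and the trifluoromethyl member's at 13.2 kcal/mol in a conductor-like polarizable continuum model of toluene; the gap is 4.9 kcal/mol, and the lower barrier is the trifluoromethyl member's.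

From the gas phase to the conductor-like model of toluene the oxazol-2-yl member's barrier moves by +0.5 kcal/mol and the trifluoromethyl member's by -0.4 kcal/mol: the gap (the trifluoromethyl member's barrier less the oxazol-2-yl member's) goes from -4.0 kcal/mol to -4.9 kcal/mol and so moves by 0.9 kcal/mol.

Across 32 counted pairs of 31 reactions in this class, by size, the median move is 0.5 kcal/mol for a barrier and 0.5 kcal/mol for a gap, and eight gaps of ten move by 1.3 kcal/mol or less; the order that is called in the gas phase, in 23 pairs, stands in the conductor-like model of toluene in 21, is turned round in none and is too close to call in 2; this pair is one of those counted.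

For a further pair of this class, take the gap in the gas phase as the estimate of the gap in the conductor-like model of toluene, usually to within 1.3 kcal/mol; a single barrier moves no further here than a gap: 0.5 kcal/mol in the median against 0.5 kcal/mol; none of these numbers says how accurate the continuum model is.

The gap of this pair moves by 0.9 kcal/mol, which lies within the 1.3 kcal/mol that covers eight cases of ten; the pair's order holds: the trifluoromethyl member has the lower barrier in the gas phase and in the conductor-like model of toluene.

How often such an estimate holds was counted on some computed cases of the class; for further cases it may hold less often.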